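In the reactant `C[C:5]([CH3:6])=[C:7](c1ccccc1F)[CH:9]=[O:8]`, the alkene carbon C5 bears two methyl groups, one of them C6, which holds the migrating hydrogen H6. The other alkene carbon, C7, bears an ortho-fluorophenyl ring and a formyl group whose carbon is C9 and whose oxygen is O8. The product is `C[C:5](=[CH2:6])/[C:7](c1ccccc1F)=[CH:9]\[OH:8]`. The step drawn here, read from left to right, is a [1,5] sigmatropic shift of hydrogen from a methyl group, cis to the carbonyl group, to the oxygen of an enone or enal, giving a dienol. The five heavy atoms C6, C5, C7, C9 and O8 form an open chain, with H6 on the carbon at one end and the carbonyl oxygen at the other. H6-C6 breaks and H6-O8 forms. Along the chain, C6-C5 rises to a double bond, C5-C7 drops to a single bond, C7-C9 rises to a double bond and C9-O8 drops to a single bond. The product has a methylene end at C6 and a hydroxyl group on C9, made up of O8 and H6. As drawn, O8 and C5 stand cis across C7-C9. Both barriers are electronic energies in the gas phase, counted from the reactant at its lowest located minimum, on geometries from B3LYP-D3(BJ)/def2-SVP. From B3LYP-D3(BJ)/def2-SVP to ωB97M-V/def2-TZVP this step's barrier goes from 25.4 kcal/mol to 28.7 kcal/mol: by +3.3 kcal/mol. Among the 225 steps of its class computed alike the median move is +2.9 kcal/mol; between +2.1 kcal/mol and +3.7 kcal/mol lie eight of ten: this step lies inside that span. Take the barrier at B3LYP-D3(BJ)/def2-SVP of a next step computed alike and add the median of its class; the barrier at ωB97M-V/def2-TZVP should lie within 0.8 kcal/mol of that: it held in eight of ten or more of these steps. With no median added, this step's two barriers, 25.4 kcal/mol and 28.7 kcal/mol, are 3.3 kcal/mol apart; adding the median gives 28.3 kcal/mol and leaves 0.4 kcal/mol: within the allowance. The 225 steps counted include this step.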